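Look at the reactant as drawn, `C[C@H]1N[C@:3]1(C)[C:1]#[N:4]`, and ask what sits on the reacting atoms. C3 is a carbon of a three-membered ring that also holds a nitrogen and a second carbon. Besides its two ring bonds, C3 carries a methyl group and the cyano group, whose carbon is C1 and whose nitrogen is N4. The neighbouring ring carbon has a methyl group of its own. Now look at the product, `C[C@H]1N[C@:3]1(C)[N+:4]#[C-:1]`. The ring and both methyl groups are untouched, but the two-atom unit is turned round. C3-C1 breaks and C3-N4 forms, and C1 ends as the terminal atom with a formal negative charge next to a positively charged N4. The three reacting atoms C3, C1 and N4 make up a ring of three atoms at the transition state.

What would you expect from the drawing alone? A forecaster who saw only the structures pictured C3 bridged between the two ends of the cyano group as that group swings round as a unit. The forecaster reasoned that the old bond would lengthen while the new contact shortens, so that the two bonds would change together. It expected a single transition state and no intermediate, so a path in one stage. The forecaster thought that the bridged triangle would keep the transition state central. On the height, the forecaster argued that the old sigma bond would have to give way to a great extent ahead of any bonding to nitrogen. It reasoned that the ring nitrogen and the methyl group on C3 should ease partial positive charge there, and that the small ring should take back part of that help.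

Now walk along the path. Two conventions come before any number: the level is B3LYP-D3(BJ)/def2-SVP in the gas phase and the energies are given in electronic energy, unless something else is named; a barrier is counted from the minimum at the reactant end of the path, and the charges are IAO charges and the bond orders are of Wiberg's kind, in the IAO basis.

Where do the three atoms stand on the way up? Watch the distance from C3 to each end of the cyano group: 26% into the stretch of the path in which the bonds change, the electronic energy at B3LYP-D3(BJ)/def2-SVP in the gas phase stands at 54.5 kcal/mol above the minimum at the reactant end of the path; C3-N4 is 2.05 Å long (bond order 0.19), C3-C1 is 1.65 Å long (0.75).

Where does the summit lie? The calculation finds that the transition state lies at 44% of the stretch of the path in which the bonds change. On its position, the blind forecast that the transition state would be central holds: judged by how far the bond changes have come, the transition state is central.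

How high is it? For the path itself the calculation gives a barrier of 59.2 kcal/mol in electronic energy above the minimum at the reactant end of the path at B3LYP-D3(BJ)/def2-SVP in the gas phase. On the same geometries it gives a barrier of 55.3 kcal/mol in electronic energy above the minimum at the reactant end of the path at ωB97M-V/def2-TZVP//B3LYP-D3(BJ)/def2-SVP in the gas phase. As for the height, the blind forecast of 56.0 kcal/mol for the barrier in electronic energy above the minimum at the reactant end of the path at B3LYP-D3(BJ)/def2-SVP in the gas phase came out 3.2 kcal/mol too low.

Next look at the same two distances on the product side of the summit: 74% into the stretch of the path in which the bonds change, the electronic energy at B3LYP-D3(BJ)/def2-SVP in the gas phase stands at 50.5 kcal/mol above the minimum at the reactant end of the path; C3-N4 is 1.59 Å long (bond order 0.74), C3-C1 is 2.07 Å long (0.19).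

Does anything interrupt the journey between the two ends? On the course of the path, the blind forecast that the path would run in one stage holds: along the path the bonds change in one stage.

And the sequence of the two bond changes? The calculation places their midpoints: C3-C1 is half changed at 44% of the stretch of the path in which the bonds change, and C3-N4 is half changed at 52% of that stretch. On the sequence, the blind forecast that the two bonds would change together along the path is one that the numbers lean against: they put C3-C1 ahead of C3-N4, though not by enough on every measure for a firm call.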